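Take the groups first, straight from the drawing: a methyl group on one nitrogen, a fluorophenyl group on a carbon next to the other nitrogen, and a bromine on one end of a carbon-carbon triple bond. Here is the step as drawn: `C[N-:4][N+:2]#[C:5]c1ccc(F)cc1.Br[C:3]#[CH:7]>>C[n:4]1[n:2][c:5](-c2ccc(F)cc2)[cH:7][c:3]1Br`. The step drawn here, read from left to right, is a 1,3-dipolar cycloaddition of a nitrile imine to an alkyne.

What is each molecule? The nitrile imine `C[N-:4][N+:2]#[C:5]c1ccc(F)cc1` has the chain N4, N2, C5. N4 carries the methyl group and the formal negative charge. N2, in the middle, carries the formal positive charge; it is joined to N4 by a single bond and to C5 by a triple bond. C5 carries the fluorophenyl group, whose fluorine stands para to C5. The alkyne `Br[C:3]#[CH:7]` has two carbons: C3 bears the bromine and C7 bears the hydrogen.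

Which atoms meet? Look at the two ends of the chain and the two ends of the alkyne triple bond. C5 meets C7, and the new bond C5-C7 forms. N4 meets C3, and the new bond N4-C3 forms. So two bonds form. And what becomes of the two triple bonds? With the bonds of the product written out as localised, C5-N2 drops to a double bond, and C7-C3 drops to a double bond. N2-N4 is drawn single on both sides of the arrow. The product `C[n:4]1[n:2][c:5](-c2ccc(F)cc2)[cH:7][c:3]1Br` has a new ring, closed through N4, N2, C5, C7 and C3, and it carries no formal charge. There N4 bears the methyl group, C5 the fluorophenyl group, C7 the hydrogen and C3 the bromine.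

Gas phase, electronic energies, barriers from the separated molecules; the geometries come from B3LYP-D3(BJ)/def2-SVP. From B3LYP-D3(BJ)/def2-SVP to B3LYP-D3(BJ)/def2-TZVP this step's barrier goes from 3.3 kcal/mol to 5.4 kcal/mol: by +2.1 kcal/mol. Eight of ten of the 103 steps of its class computed alike show a move between +2.0 kcal/mol and +3.6 kcal/mol, with a median of +2.5 kcal/mol: this step lies inside that span. For a next step of this class computed alike: add the class's median to the barrier at B3LYP-D3(BJ)/def2-SVP and allow for 1.1 kcal/mol: so near the sum came to the barrier at B3LYP-D3(BJ)/def2-TZVP in eight of ten or more of these steps. For this step the sum is 5.8 kcal/mol and the barrier at B3LYP-D3(BJ)/def2-TZVP 5.4 kcal/mol: 0.4 kcal/mol apart, within the allowance.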